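Which groups sit on the reacting atoms in `c1ccc([C:1]#[N+:6][CH2-:5])cc1.c1ccc([C:3]#[CH:9])nc1>>c1ccc([C:1]2=[N:6][CH2:5][CH:9]=[C:3]2c2ccccn2)cc1`? A phenyl ring sits on C1 of the ylide, and C5 at the other end of the chain through N6 is a plain methylene. A pyridine ring sits on C3 of the alkyne, joined through the carbon next to its nitrogen, and C9 carries a hydrogen. Two bonds form, C1-C3 and C5-C9, and C3-C9 and C1-N6 each drop to a double bond. The product carries a five-membered ring.

The step drawn here, read from left to right, is a 1,3-dipolar cycloaddition of a nitrile ylide to an alkyne.

What might one expect from these structures alone? The forecaster reasoned that the nitrile ylide would be among the most reactive dipoles. It thought the pyridine ring would polarise the triple bond for attack of C5 on C9. The forecaster judged that bending the dipole would be the main cost of the barrier. It expected a large release of energy from turning two pi bonds into two sigma bonds, and it thought that lost conjugation would offset part of the gain.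

Before any number is trusted, what does the word barrier refer to? Unless something else is named, barriers are counted from the separated molecules and given in electronic energy, in the gas phase, at ωB97M-V/def2-TZVP//B3LYP-D3(BJ)/def2-SVP. On that footing the step has a barrier of 6.6 kcal/mol at ωB97M-V/def2-TZVP//B3LYP-D3(BJ)/def2-SVP in the gas phase, in electronic energy, above the separated molecules. On the barrier, the blind forecast of 6.0 kcal/mol for the barrier in electronic energy above the separated molecules at ωB97M-V/def2-TZVP//B3LYP-D3(BJ)/def2-SVP in the gas phase turned out 0.6 kcal/mol too low, which counts as a hit.

Is that bare electronic energy the whole answer? Zero-point energy is the vibrational energy that a molecule keeps even in its lowest state. With it in the count, the step has a barrier of 6.9 kcal/mol at ωB97M-V/def2-TZVP//B3LYP-D3(BJ)/def2-SVP in the gas phase, in electronic energy with zero-point energy, above the separated molecules. Enthalpy brings a barrier of 6.8 kcal/mol at ωB97M-V/def2-TZVP//B3LYP-D3(BJ)/def2-SVP in the gas phase, in enthalpy, above the separated molecules. The next question concerns free energy, and there the step has a barrier of 19.1 kcal/mol at ωB97M-V/def2-TZVP//B3LYP-D3(BJ)/def2-SVP in the gas phase, in free energy (harmonic, 1 atm), above the separated molecules. What of the low modes? Handling them after Grimme brings a barrier of 20.5 kcal/mol at ωB97M-V/def2-TZVP//B3LYP-D3(BJ)/def2-SVP in the gas phase, in free energy (low modes after Grimme, 1 atm), above the separated molecules. The standard state remains to be checked. The harmonic treatment then gives a barrier of 17.2 kcal/mol at ωB97M-V/def2-TZVP//B3LYP-D3(BJ)/def2-SVP in the gas phase, in free energy (harmonic, 1 M), above the separated molecules. The Grimme treatment in that state gives a barrier of 18.7 kcal/mol at ωB97M-V/def2-TZVP//B3LYP-D3(BJ)/def2-SVP in the gas phase, in free energy (low modes after Grimme, 1 M), above the separated molecules.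

Now the zero itself must be questioned. The two partners can form a complex, and counted from it the step has a barrier of 13.1 kcal/mol at ωB97M-V/def2-TZVP//B3LYP-D3(BJ)/def2-SVP in the gas phase, in electronic energy, above the complex of the two partners. The free energy from that complex gives a barrier of 14.7 kcal/mol at ωB97M-V/def2-TZVP//B3LYP-D3(BJ)/def2-SVP in the gas phase, in free energy (harmonic, 1 atm), above the complex of the two partners.

How far apart do the two zeros lie? Counted from the complex of the two partners the barrier in electronic energy at B3LYP-D3(BJ)/def2-SVP in the gas phase is 8.4 kcal/mol higher than counted from the separated molecules. One caution: in a basis of this size each partner borrows the other's basis functions once the two are close, which lowers the complex and the transition state by a few kcal/mol against the separated molecules (basis-set superposition).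

Where does the step lead? The path shows a reaction energy of -84.0 kcal/mol at B3LYP-D3(BJ)/def2-SVP in the gas phase, in electronic energy, between the minima at the two ends of the path. The same path shows a reaction energy of -89.7 kcal/mol at ωB97M-V/def2-TZVP//B3LYP-D3(BJ)/def2-SVP in the gas phase, in electronic energy, between the minima at the two ends of the path. The step has a reaction energy of -96.9 kcal/mol at ωB97M-V/def2-TZVP//B3LYP-D3(BJ)/def2-SVP in the gas phase, in electronic energy, between the separate, relaxed molecules of the two sides. The blind forecast of -68.0 kcal/mol for the reaction energy in electronic energy between the separate, relaxed molecules of the two sides at ωB97M-V/def2-TZVP//B3LYP-D3(BJ)/def2-SVP in the gas phase turned out 28.9 kcal/mol too high.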